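First thought, in the forecaster's view: the hydroxyl oxygen should swing across to the carbonyl carbon while the acetyl group lets go of the alkene carbon. Writing this down so I can find the logic again.

What the drawing says. The starting material is `C=[C:7]([C:2](C)=O)[CH:6](C)[OH:3]`. C7 is the substituted alkene carbon; it carries the acetyl group through C2 and the carbinol carbon C6, and C6 carries a methyl group and the hydroxyl oxygen O3. The products are the allene `C=[C:7]=[CH:6]C` and the acid `C[C:2](=O)[OH:3]`. To get there, C2-O3 forms, C2-C7 breaks and C6-O3 breaks. C6-C7 rises to a double bond, which gives the allene its second cumulated double bond next to the methylene end that C7 already has. The four reacting atoms C2, C7, C6 and O3 close a ring of four atoms at the transition state.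

Now the forecast, retold briefly. The forecaster pictured the carbonyl carbon passing through a tetrahedral-like arrangement, with the oxygen in transit from the carbinol carbon to the acyl carbon. It reasoned that two strong sigma bonds would have to give way for one new carbon-oxygen bond, all within a small cyclic array and with no outside assistance. On the cost, the forecaster expected a great deal of energy to be needed. The forecaster thought the new carbon-oxygen bond should still be stretched beyond an ordinary single bond at the top of the path. It expected the bond between the acyl carbon and the alkene carbon to be stretched even further. The forecaster judged that the making and the breaking would each be roughly midway, and it guessed a central transition state.

On to the calculation, geometry before energy. For the new bond, the optimised saddle point has a C2-O3 distance of 1.58 Å at the transition state, and the acid at the far end has a C2-O3 distance of 1.35 Å at the product end of the path. The blind forecast of 1.95 Å for C2-O3 at the transition state is 0.37 Å longer than the calculated value.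

The next bond to look at is the one holding the acetyl group. It starts from a C2-C7 distance of 1.52 Å at the reactant end of the path and the saddle point shows a C2-C7 distance of 1.76 Å at the transition state. For this second length, the forecast of 2.10 Å for C2-C7 is 0.34 Å longer than the calculated value.

The third bond of the ring is C6-O3. The computed structures show a C6-O3 distance of 1.42 Å at the reactant end of the path and a C6-O3 distance of 2.08 Å at the transition state. The saddle point is a proper one, with a single imaginary frequency of 619i cm-1. In that mode, C2-C7 makes up 45% of the stretching of the three forming and breaking bonds in the imaginary mode, and C6-O3 makes up 34% of the stretching of the three forming and breaking bonds in the imaginary mode.

How far has each bond come? A note on definitions: the charges are IAO charges and the bond orders are of Wiberg's kind, in the IAO basis. Taking the ring bond by bond, C2-O3 has made 63% of its change in bond order at the transition state. Then C2-C7 has made 41% of its change in bond order, and C6-O3 has made 71% of its change in bond order. Setting the two breaking bonds side by side, the bond order of C6-O3 at the transition state, 0.28, is smaller than that of C2-C7, 0.58. The bond that becomes the allene's new double bond has a C6-C7 bond order of 1.27 at the transition state. As to the sequence, along the path C2-C7 lags behind C2-O3, and the path has a single stage. The calculation also assigns a synchronicity of 0.85 at the transition state. To pool the three, on average the three forming and breaking bonds stand at 58% of their change in bond order at the transition state. Concerning where the saddle point sits on the path, the blind forecast that the transition state would be central holds: the transition state is central.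

Charges, for the file: the acyl carbon carries 0.37 e on C2 at the reactant end of the path and 0.46 e on C2 at the transition state. The migrating oxygen carries -0.54 e on O3 at the reactant end of the path and -0.56 e on O3 at the transition state.

Last, the energies. Convention for these notes: barriers are counted from the minimum at the reactant end of the path; unless something else is named they are given in electronic energy, in the gas phase, at B3LYP-D3(BJ)/def2-SVP. Between the two end points the computed path has a reaction energy of 9.1 kcal/mol in electronic energy between the minima at the two ends of the path at B3LYP-D3(BJ)/def2-SVP in the gas phase. The climb to the four-atom ring comes out as a barrier of 67.5 kcal/mol in electronic energy above the minimum at the reactant end of the path at B3LYP-D3(BJ)/def2-SVP in the gas phase. On that height, the blind forecast of 56.0 kcal/mol for the barrier in electronic energy above the minimum at the reactant end of the path at B3LYP-D3(BJ)/def2-SVP in the gas phase lies 11.5 kcal/mol under the calculated value.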